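What exactly changes between the two sides of this step, and what can I carry over to a further step of its kind?

Let us take it slowly, beginning with the groups at the reacting atoms in `[F:3][C:7][F:4].CN(C)C(=O)C(C)(C)[C:8]#[CH:5]>>CN(C)C(=O)C(C)(C)[C:8]1=[CH:5][C@:7]1([F:3])[F:4]`. C7 carries F3 and F4 and nothing else. C5 is the end carbon of the alkyne and bears one hydrogen. C8, its neighbour, bears a carbon that holds two methyl groups and the carbonyl of a dimethylamide group.

The step drawn here, read from left to right, is an addition of a singlet carbene to an alkyne (a cyclopropene forms).

On the left of the arrow stand two molecules: the carbene `[F:3][C:7][F:4]`, a lone carbon with two fluorines, and the alkyne `[CH:5]#[C:8]C(C)(C)C(=O)N(C)C`, whose triple bond ends the chain. On the right stands a single molecule, `CN(C)C(=O)C(C)(C)[C:8]1=[CH:5][C:7]1([F:3])[F:4]`, built on a three-membered ring. Two bonds are new on the product side, C7-C5 and C7-C8, and they make C7 the ring's third member beside C5 and C8. No bond is gone. C5-C8 is drawn as a triple bond in the alkyne and as a double bond in the product. C7 has two bonds in the carbene and four in the product, two of them to fluorine and two to ring carbons.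

Electronic energies in the gas phase are used throughout; each reaction energy is taken between the separate, relaxed molecules of the two sides; the two levels differ in how the energy is computed, not in the structures: the geometries are those of B3LYP-D3(BJ)/def2-SVP. This step's reaction energy reads -58.2 kcal/mol at B3LYP-D3(BJ)/def2-SVP and -50.9 kcal/mol at ωB97M-V/def2-TZVP; the shift is +7.3 kcal/mol. In this class, with 239 steps counted, the median shift is +6.1 kcal/mol and eight of ten fall between +5.0 kcal/mol and +7.3 kcal/mol; this step is among those counted and lies at the upper end of that span. On a further step of the class, the reaction energy at ωB97M-V/def2-TZVP is estimated as the one at B3LYP-D3(BJ)/def2-SVP plus 6.1 kcal/mol, with a margin of 1.2 kcal/mol, as far as that span reaches from the median; it is the shift's spread that the margin measures: how near either level comes to the true value is another matter. On this step: -58.2 kcal/mol plus 6.1 kcal/mol gives -52.1 kcal/mol, against -50.9 kcal/mol at ωB97M-V/def2-TZVP, 1.2 kcal/mol away, inside the margin.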